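Which bonds does this step make and break, and what barrier does the calculation give it?

The bonds to be made and broken carry their atom labels in the drawing: `CC/[CH:7]=[N+:2](/C)[O-:4].NC(=O)[CH:1]=[CH2:6]>>CC[C@H:7]1[N:2](C)[O:4][CH2:6][C@H:1]1C(N)=O`. The step drawn here, read from left to right, is a 1,3-dipolar cycloaddition of a nitrone to an alkene. Two new bonds have to form, C7-C1 and O4-C6. C7-N2, drawn double in the nitrone, drops to a single bond. C1-C6, drawn double in the alkene, drops to a single bond. The nitrone carries an ethyl group and one hydrogen on C7 and a methyl group on N2; N2 bears the formal positive charge and O4 the formal negative one. The alkene has a carbamoyl group and one hydrogen on C1, and C6 is its methylene end. In the product a ring of five atoms runs C7, N2, O4, C6, C1, with both formal charges gone, and the drawing gives a defined configuration at C7 and at C1. The transition state is exo, with the carbamoyl group as the reference group.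

A barrier is counted from the separated molecules; no structure was relaxed in a solvent model: each such model acts on the gas-phase geometries as they are; the level is B3LYP-D3(BJ)/def2-SVP throughout, and the kind of energy is electronic. This step's barrier is 7.1 kcal/mol in the gas phase and 9.0 kcal/mol in a conductor-like polarizable continuum model of toluene, a shift of +1.9 kcal/mol with the change of medium. Among the steps counted for the class, 489 in all, a median shift of +1.6 kcal/mol is found, and a span of +0.9 kcal/mol to +2.4 kcal/mol for eight of ten; this step, itself counted, lies within that span. Turning to a further step of this class, add 1.6 kcal/mol to its barrier in the gas phase to estimate the one in the conductor-like model of toluene; the margin that goes with the estimate is 0.8 kcal/mol, the farthest that the span runs from its median; the margin speaks of the shift alone and leaves open whether the continuum model is right. On the present step 7.1 kcal/mol plus 1.6 kcal/mol comes out at 8.7 kcal/mol; in the conductor-like model of toluene the calculation finds 9.0 kcal/mol, a distance of 0.3 kcal/mol, inside the margin; the barrier in the gas phase, left as it is, lies 1.9 kcal/mol from the value computed in the conductor-like model of toluene.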